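Question: for the cycloaddition `Cl/[CH:3]=[CH:5]\[CH:2]=[CH2:8].CNC(=O)[CH:1]=[CH2:6]>>CNC(=O)[C@@H:1]1[C@H:3](Cl)[CH:5]=[CH:2][CH2:8][CH2:6]1`, how high is the barrier, and which numbers can carry that name?

Read the structures as drawn. The diene `[CH2:8]=[CH:2]/[CH:5]=[CH:3]\Cl` is a chain of four carbons, C3, C5, C2 and C8. C3 bears the chlorine atom, and C8 is an unsubstituted methylene end. The partner `[CH2:6]=[CH:1]C(=O)NC` has one alkene, C1 and C6. C1 carries the carbonyl carbon of the methylamide group, and C6 is again a methylene end. Two bonds form, C8-C6 and C3-C1, so a cyclohexene ring closes. In the product `CNC(=O)[C@H]1CCC=C[C@H]1Cl` the chlorine atom and the amide group stand on neighbouring ring carbons. The reacting atoms form a ring of six atoms at the transition state, whose shape is exo, with the amide carbonyl group s-cis to the C1-C6 double bond.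

The forecaster reasoned that a secondary amide pulls on its alkene only weakly, since the nitrogen lone pair would feed into the carbonyl group. It thought that the chlorine atom on the terminal carbon would deactivate the diene mildly. The barrier was therefore expected to be that of a weakly activated cycloaddition between two separate molecules. For the reaction energy, the forecaster argued that trading two pi bonds for two sigma bonds should release a great deal of energy, and it reasoned that the lost conjugation of both partners would trim that release.

A convention comes before any energy: what follows is electronic energy at ωB97M-V/def2-TZVP on geometries from B3LYP-D3(BJ)/def2-SVP in the gas phase wherever nothing else is named, with each barrier counted from the separated molecules. For this saddle point the calculation gives a barrier in electronic energy above the separated molecules at ωB97M-V/def2-TZVP//B3LYP-D3(BJ)/def2-SVP in the gas phase that comes to 25.7 kcal/mol. On the height of the climb, the blind forecast of 23.0 kcal/mol for the barrier in electronic energy above the separated molecules at ωB97M-V/def2-TZVP//B3LYP-D3(BJ)/def2-SVP in the gas phase was 2.7 kcal/mol too low. The ring closure ends at a reaction energy in electronic energy between the separate, relaxed molecules of the two sides at ωB97M-V/def2-TZVP//B3LYP-D3(BJ)/def2-SVP in the gas phase that comes to -47.6 kcal/mol. The blind forecast of -40.0 kcal/mol for the reaction energy in electronic energy between the separate, relaxed molecules of the two sides at ωB97M-V/def2-TZVP//B3LYP-D3(BJ)/def2-SVP in the gas phase was 7.6 kcal/mol too high.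

Now the level of theory is varied on fixed geometries: keeping the structures of the saddle point and of the minima on both sides as B3LYP-D3(BJ)/def2-SVP gave them, the barrier in electronic energy above the separated molecules in the gas phase is 18.1 kcal/mol at B3LYP-D3(BJ)/def2-SVP, 18.9 kcal/mol at B3LYP-D3(BJ)/6-31G(d), 22.6 kcal/mol at M06-2X/6-311+G(d,p), 21.6 kcal/mol at M06-2X/6-31G(d) and 25.7 kcal/mol at ωB97M-V/def2-TZVP. Against the geometry's own level, going from B3LYP-D3(BJ)/def2-SVP to B3LYP-D3(BJ)/6-31G(d)//B3LYP-D3(BJ)/def2-SVP, in electronic energy in the gas phase, moves the barrier, counted from the separated molecules, by 0.8 kcal/mol, which counts as about the same. With another functional, going from B3LYP-D3(BJ)/def2-SVP to M06-2X/6-31G(d)//B3LYP-D3(BJ)/def2-SVP, in electronic energy in the gas phase, raises the barrier, counted from the separated molecules, by 3.5 kcal/mol. In the same functional's other basis, going from B3LYP-D3(BJ)/def2-SVP to M06-2X/6-311+G(d,p)//B3LYP-D3(BJ)/def2-SVP, in electronic energy in the gas phase, raises the barrier, counted from the separated molecules, by 4.5 kcal/mol.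

The medium comes at the end. For acetonitrile, going from the gas phase to a conductor-like polarizable continuum model of acetonitrile at B3LYP-D3(BJ)/def2-SVP, in electronic energy, moves the barrier, counted from the separated molecules, by 0.7 kcal/mol, which counts as about the same, and going from the gas phase to the SMD (solvation model based on density) continuum model of acetonitrile at B3LYP-D3(BJ)/def2-SVP, in electronic energy, moves the barrier, counted from the separated molecules, by 0.3 kcal/mol, which counts as about the same. For toluene, going from the gas phase to a conductor-like polarizable continuum model of toluene at B3LYP-D3(BJ)/def2-SVP, in electronic energy, moves the barrier, counted from the separated molecules, by 0.5 kcal/mol, which counts as about the same, and going from the gas phase to the SMD (solvation model based on density) continuum model of toluene at B3LYP-D3(BJ)/def2-SVP, in electronic energy, moves the barrier, counted from the separated molecules, by 0.4 kcal/mol, which counts as about the same.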